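Could you walk me through how this reaction runs: `C[C@@H:7]1[C:2](=[O:9])[CH2:5][CH:6]=[C:3]1c1cccc(C(F)(F)F)c1>>C/[CH:7]=[C:3](\c1cccc(C(F)(F)F)c1)[CH:6]=[CH2:5].[C-:2]#[O+:9]`?

Gladly, and we will take it one bond at a time, from the left of that arrow to the right. Begin at the reactant end of the path, with the ketone as drawn. The molecule has a five-membered ring, so walk around it. C2 is the carbonyl carbon, double-bonded to O9. One neighbour of C2 is C7, which bears a methyl group; the other is C5, a methylene. C5 is joined to C6, and C6 shares the ring's double bond with C3. C3 closes the ring back to C7 and carries the aryl ring with its trifluoromethyl group. Note where that leaves C2: two bonds hold it in the ring, and on the right of the arrow it stands with O9 alone.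

As drawn, from left to right, this step is a cheletropic loss of carbon monoxide from a cyclic ketone to a diene.

Now read the changes off the two sides of the arrow. C7-C2 and C5-C2 break, so two bonds are lost from the ring. Three carbon-carbon bonds answer this: C7-C3 rises to a double bond, C6-C5 rises to a double bond, and C3-C6 drops to a single bond. C2-O9, double on the left, is the triple bond of carbon monoxide on the right. The chain C7, C3, C6, C5 is what remains of the ring, and the methyl group and the aryl ring stay on C7 and C3.

That leaves three things to ask. Where along the path does the transition state lie? Do C7-C2 and C5-C2 change together, or one after the other? And how high is the climb?

We need two conventions for the numbers. Unless something else is named, an energy here is an electronic energy at B3LYP-D3(BJ)/def2-SVP in the gas phase, and a barrier is counted from the minimum at the reactant end of the path. Bond orders are Wiberg bond orders in the IAO basis.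

Put your finger on C2 and look at its two ring bonds: at 27% of the stretch of the path in which the bonds change the electronic energy at B3LYP-D3(BJ)/def2-SVP in the gas phase is 40.4 kcal/mol above the minimum at the reactant end of the path, with C7-C2 at 1.84 Å (bond order 0.73), C5-C2 at 1.84 Å (0.75).

Stay with those same two bonds and move on to the saddle point of the path. The transition state comes at 52% of the stretch of the path in which the bonds change. Judged by how far the bond changes have come, the transition state is central. There, at 52% of the stretch of the path in which the bonds change the electronic energy at B3LYP-D3(BJ)/def2-SVP in the gas phase is 53.5 kcal/mol above the minimum at the reactant end of the path, with C7-C2 at 2.11 Å (bond order 0.41), C5-C2 at 2.13 Å (0.40).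

The point at 52% of that stretch is not the path's end: its energy stands 24.1 kcal/mol above the minimum at the product end of the path. The step has a reaction energy in electronic energy between the minima at the two ends of the path at B3LYP-D3(BJ)/def2-SVP in the gas phase that comes to 29.4 kcal/mol.

How high is the climb, then? The calculation gives the step a barrier of 53.5 kcal/mol in electronic energy above the minimum at the reactant end of the path at B3LYP-D3(BJ)/def2-SVP in the gas phase. Beside it stands a barrier of 55.5 kcal/mol in electronic energy above the minimum at the reactant end of the path at ωB97M-V/def2-TZVP//B3LYP-D3(BJ)/def2-SVP in the gas phase.

Now the order of events at C2. Along the path C5-C2 and C7-C2 change together. Put the two bonds side by side: C7-C2 is half changed at 47% of the stretch of the path in which the bonds change, and C5-C2 is half changed at 46% of that stretch. C5-C2 and C7-C2 are about equally far along at the transition state. The path runs in one stage.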